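Two bonds have to break in `N#C[C:5]1=[C:1](C#N)[C@H:3]2[CH2:9][CH2:4][C@@H:7]1[CH:11]=[C:8]2c1ccc(Br)cc1>>N#C[c:5]1[c:1](C#N)[cH:3][c:8](-c2ccc(Br)cc2)[cH:11][cH:7]1.[CH2:9]=[CH2:4]`: C3-C9 and C7-C4. What has to be known about the rest of the structure? The reactant as drawn holds a six-membered ring of C1, C3, C8, C11, C7 and C5, and C3 and C7 are bridged by the two-carbon link of C9 and C4. Cyano groups stand on C1 and C5, and a bromophenyl group stands on C8. In the product that six-membered ring is a benzene ring, and C4-C9 rises to a double bond in the ethene that leaves. The step drawn here, read from left to right, is a retro-Diels-Alder loss of an alkene from a bicyclooctadiene to an arene.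

Before any energy can be trusted as a description of this step, what must a careful reader ask? Which structures were optimised, and at which level? The saddle point and the minima on both sides were optimised at B3LYP-D3(BJ)/def2-SVP, and each other level named here is a single point on those structures. Two questions are then open: how high is the saddle point, and how much of that number belongs to the level?

Unless something else is named, an energy here is an electronic energy at B3LYP-D3(BJ)/def2-SVP in the gas phase, and a barrier is counted from the reactant at its lowest located minimum. For the height of the saddle point, the calculation finds a barrier in electronic energy above the reactant at its lowest located minimum at B3LYP-D3(BJ)/def2-SVP in the gas phase that comes to 30.9 kcal/mol. The step as drawn carries a 4.6 kcal/mol reaction energy in electronic energy between the separate, relaxed molecules of the two sides at B3LYP-D3(BJ)/def2-SVP in the gas phase.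

What happens to these figures when the structures stay and the level changes? Take M06-2X/6-31G(d) next, a level with another functional and another basis set. The same saddle point comes out with a barrier in electronic energy above the reactant at its lowest located minimum at M06-2X/6-31G(d)//B3LYP-D3(BJ)/def2-SVP in the gas phase that comes to 35.9 kcal/mol. For the two sides of the step, this single point supplies an 8.8 kcal/mol reaction energy in electronic energy between the separate, relaxed molecules of the two sides at M06-2X/6-31G(d)//B3LYP-D3(BJ)/def2-SVP in the gas phase. How large is the shift, and in which direction? Going from B3LYP-D3(BJ)/def2-SVP to M06-2X/6-31G(d)//B3LYP-D3(BJ)/def2-SVP, in electronic energy in the gas phase, raises the barrier, counted from the reactant at its lowest located minimum, by 5.0 kcal/mol.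

One more level remains to be checked. What does it give for the same structures? Its single points yield a barrier in electronic energy above the reactant at its lowest located minimum at PBE0-D3(BJ)/def2-SVP//B3LYP-D3(BJ)/def2-SVP in the gas phase that comes to 37.3 kcal/mol. Between the two sides they yield a 14.9 kcal/mol reaction energy in electronic energy between the separate, relaxed molecules of the two sides at PBE0-D3(BJ)/def2-SVP//B3LYP-D3(BJ)/def2-SVP in the gas phase. And the shift against the geometry's own level? Going from B3LYP-D3(BJ)/def2-SVP to PBE0-D3(BJ)/def2-SVP//B3LYP-D3(BJ)/def2-SVP, in electronic energy in the gas phase, raises the barrier, counted from the reactant at its lowest located minimum, by 6.4 kcal/mol.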